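`CC[S:8]([CH2:5][CH3:6])=[N:7]S(=O)(=O)C(F)(F)F`

Sulfur S8 of `CC[S:8]([CH2:5][CH3:6])=[N:7]S(=O)(=O)C(F)(F)F` carries two ethyl groups and a double bond to N7, and N7 carries a trifluoromethanesulfonyl group, whose sulfur bears two oxo groups and the trifluoromethyl group. One of the two ethyl groups reacts: its methylene carbon C5 is bonded to S8, and its methyl carbon C6 bears H6, the beta hydrogen. The molecule is drawn with no formal charge on S8 or N7. The reaction as drawn is `CC[S:8]([CH2:5][CH3:6])=[N:7]S(=O)(=O)C(F)(F)F>>[CH2:6]=[CH2:5].CC[S:8][NH:7]S(=O)(=O)C(F)(F)F`. The step drawn here, read from left to right, is a syn elimination of a sulfilimine over five centres, the nitrogen taking the beta hydrogen, giving an alkene and a sulfenamide. H6-C6 breaks and H6-N7 forms, while C5-S8 breaks on the other side of the reacting ethyl group. C6-C5 rises to a double bond, and the two carbons leave as ethene, `[CH2:6]=[CH2:5]`. In `CC[S:8][NH:7]S(=O)(=O)C(F)(F)F`, N7 now bears the former H6 beside the sulfonyl group and has a single bond to S8, and S8 bears one ethyl group. Counted from the reactant at its lowest located minimum: electronic energies, gas phase, geometries from B3LYP-D3(BJ)/def2-SVP throughout. This step's barrier reads 35.4 kcal/mol at M06-2X/def2-TZVP and 36.5 kcal/mol at ωB97M-V/def2-TZVP, a move by +1.1 kcal/mol. The moves of 95 steps computed alike in its class have the median +1.2 kcal/mol; between +0.8 kcal/mol and +1.6 kcal/mol fall eight of ten moves: this step lies inside that span. For a next step computed alike expect the barrier at ωB97M-V/def2-TZVP within 0.4 kcal/mol of its barrier at M06-2X/def2-TZVP plus the class's median: in the class itself that held for eight of ten or more of the steps. Taken as it is, this step's barrier at M06-2X/def2-TZVP misses the one at ωB97M-V/def2-TZVP by 1.1 kcal/mol; counting the median in, the sum is 36.6 kcal/mol, the distance 0.1 kcal/mol: within the allowance. This step is itself among the 95 steps counted.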